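What can be read off the drawing before any number is asked for? The reactant `C[C@@H]1N(C)[C@@H:8]1[C:7]#[N:9]` is a three-membered ring of two carbons and one nitrogen. The ring nitrogen carries a methyl group, one ring carbon carries a methyl group, and the other ring carbon, C8, carries the cyano group through C7. The ring nitrogen is thus a direct neighbour of C8. In the product `C[C@@H]1N(C)[C@@H:8]1[N+:9]#[C-:7]` the same two-atom unit hangs on C8 by its other end. C8-C7 breaks. C8-N9 forms. C8, C7 and N9 make up a ring of three atoms at the transition state, and nothing else in the drawing is touched.

What would one expect from that alone? The forecaster pictured the cyanide unit swinging round as a rigid body on C8. It reasoned that such a single continuous motion should leave no room for an intermediate, so the path should run in one stage. The forecaster held that the bond to C7 would stretch before N9 closes in. It reasoned that the isocyano product should lie above the cyano reactant, so the transition state should be late. The forecaster thought the bridged arrangement would be costly, and it argued that the lone pair of the neighbouring ring nitrogen could take up positive charge growing on C8 and should bring the cost down.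

To test any of this, two conventions have to be fixed. On the energies, barriers are counted from the minimum at the reactant end of the path; unless something else is named they are given in electronic energy, in the gas phase, at B3LYP-D3(BJ)/def2-SVP. On the bonds, by bond order is meant the Wiberg bond order in the IAO basis, by charge the IAO charge.

Where do the three atoms stand at the start of the stretch in which the bonds change, and what has been paid by then? The calculation gives this answer for C8 and its two partners: 3% into the stretch of the path in which the bonds change, the electronic energy at B3LYP-D3(BJ)/def2-SVP in the gas phase stands at 37.1 kcal/mol above the minimum at the reactant end of the path; C8-N9 is 2.25 Å long (bond order 0.05), C8-C7 is 1.53 Å long (0.95).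

The next thing to look at is the other end of that stretch, with the same two distances and the same two bond orders. There, by the calculation, 100% into that stretch the energy stands at 36.4 kcal/mol; C8-N9 is 1.45 Å long (bond order 0.92), C8-C7 is 2.31 Å long (0.05).

Where between these two ends does the top of the path lie? According to the calculation, the transition state lies at 41% of the stretch of the path in which the bonds change. On its position: the blind forecast that the transition state would be late does not hold: judged by how far the bond changes have come, the transition state is central.

Is there a pause anywhere on the way? On the shape of the path: the forecast that the path would run in one stage holds: along the path the bonds change in one stage.

Which of the two bonds moves ahead of the other? Two markers can be brought to the question. By the calculation, C8-C7 is half changed at 42% of the stretch of the path in which the bonds change, and C8-N9 is half changed at 49% of that stretch. On the sequence: the blind forecast that C8-C7 would change before C8-N9 along the path has the numbers leaning in its favour: they put C8-C7 ahead, though not by enough on every measure for a firm call.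

How high is the top? For the swing of the unit on C8 the calculation gives a 61.8 kcal/mol barrier in electronic energy above the minimum at the reactant end of the path at B3LYP-D3(BJ)/def2-SVP in the gas phase. A second energy on the same geometries gives a 57.9 kcal/mol barrier in electronic energy above the minimum at the reactant end of the path at ωB97M-V/def2-TZVP//B3LYP-D3(BJ)/def2-SVP in the gas phase. On the height: the blind forecast of 50.0 kcal/mol for the barrier in electronic energy above the minimum at the reactant end of the path at B3LYP-D3(BJ)/def2-SVP in the gas phase came out 11.8 kcal/mol too low.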